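The forecaster could see two drawn molecules, the product, and the list of bonds that change. It could see no length, no energy and no optimised geometry.

What stands in the drawings? Partner A is `[CH2-:5][N+:3]#[C:9]c1ccc(OC)cc1`, which bears N3, C5 and C9, and partner B is `[CH2:2]=[CH:6]C(N)=O`, which bears C2 and C6. In partner A the methylene end C5 carries the formal negative charge, N3 the positive one, and C9 bears the ring with the methoxy group. In partner B the end C2 has only hydrogens, while C6 bears the amide group. The product `COc1ccc([C:9]2=[N:3][CH2:5][C@H:6](C(N)=O)[CH2:2]2)cc1` has a five-membered ring, closed where C9-C2 forms and C5-C6 forms.

How would the two new bonds stand at the saddle point? The forecaster reasoned that the unsubstituted end of the alkene could approach freely and that its share in the empty orbital should be the largest. It therefore expected the bond from that carbon to the aryl-bearing carbon to be the shorter of the two. The other bond was expected to stay longer, since the forecaster thought that the amide group would stand in its way.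

How high would the climb be? The forecaster judged the ylide to be a reactive dipole and the amide-bearing alkene a decent partner for it. The climb from the complex was expected to reflect that reactivity, and the forecaster assumed that the entropy cost from the complex would count for little.

Where on the path would the saddle point lie? With both new bonds still long, the forecaster expected an early transition state.

Now the geometry of the saddle point, in which the amide carbonyl is s-cis to the reacting double bond beside it. The optimised structure has C9-C2 at 2.36 Å at the transition state. On that distance, the forecast of 2.20 Å for C9-C2 came out 0.16 Å too short. At the end of the path the same pair of atoms stands as C9-C2 at 1.52 Å at the product end of the path.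

The second contact comes next. The saddle point shows C5-C6 at 2.74 Å at the transition state. The forecast of 2.50 Å for C5-C6 came out 0.24 Å too short. In the ring that has closed the calculation finds C5-C6 at 1.57 Å at the product end of the path.

How far has the bonding come at these distances? A word on the measure: the bond orders are of Wiberg's kind, in the IAO basis and the charges are IAO charges, at B3LYP-D3(BJ)/def2-SVP. By that measure C9-C2 has made 22% of its change in bond order at the transition state, and C5-C6 has made 13% of its change in bond order. Over the pair, the two forming bonds have made 18% of their change in bond order on average. As for the place of the saddle point on the path, the blind forecast that the transition state would be early holds: the transition state is early.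

What does it cost the two molecules to reach this geometry? The convention comes before any energy: unless something else is named, an energy here is a free energy (harmonic, 1 M) at ωB97M-V/def2-TZVP on geometries from B3LYP-D3(BJ)/def2-SVP in the gas phase, and a barrier is counted from the complex of the two partners. Split into its parts, the 6.2 kcal/mol of electronic energy to distort partner A, the 2.6 kcal/mol of electronic energy to distort partner B and the electronic interaction energy of -12.2 kcal/mol between them add up to the barrier of -3.4 kcal/mol in electronic energy above the separated molecules at B3LYP-D3(BJ)/def2-SVP in the gas phase.

What lies at the far end of the path? Ring closure comes with a reaction energy in free energy (harmonic, 1 M) between the minima at the two ends of the path at ωB97M-V/def2-TZVP//B3LYP-D3(BJ)/def2-SVP in the gas phase that comes to -65.1 kcal/mol.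

There remains the height of the climb from the complex. The computed path has a barrier in free energy (harmonic, 1 M) above the complex of the two partners at ωB97M-V/def2-TZVP//B3LYP-D3(BJ)/def2-SVP in the gas phase that comes to 6.3 kcal/mol. Set against this value, the blind forecast of 10.0 kcal/mol for the barrier in free energy (harmonic, 1 M) above the complex of the two partners at ωB97M-V/def2-TZVP//B3LYP-D3(BJ)/def2-SVP in the gas phase came out 3.7 kcal/mol too high.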